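Which bonds have to be made and broken in `CC(C)C/[N:2]=[C:7](\C)[O:8][C:9](C)=O>>CC(C)C[N:2]([C:9](C)=O)[C:7](C)=[O:8]`, and what can I carry from this step to a further one of its class?

The bond to make is N2-C9, and the bond to break is O8-C9. The step drawn here, read from left to right, is a Mumm rearrangement. Let us read the two molecules patiently, one side at a time. On the left stands an open-chain isoimide. N2 is an imine nitrogen: it carries an isobutyl group through that group's methylene carbon, and it is double-bonded to C7. C7 bears a methyl group and O8. O8 links C7 to C9, and C9 is an acetyl carbon, with its own methyl group and a carbonyl oxygen. On the right stands an imide. N2 has three single bonds to carbon: to the methylene carbon of the isobutyl group, to C7 and to C9. C7 and C9 are each the carbonyl carbon of an acetyl group on that nitrogen. C7-O8 rises to a double bond, and O8 becomes a carbonyl oxygen with C7 as its one partner. C7-N2 drops to a single bond.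

The energies are electronic, in the gas phase; only the level of the energy changes: the geometries are those of B3LYP-D3(BJ)/def2-SVP; each reaction energy is taken between the reactant and the product, each at its lowest located minimum. At B3LYP/def2-SVP this step's reaction energy is -15.4 kcal/mol; at B3LYP-D3(BJ)/def2-SVP it is -17.6 kcal/mol: the reaction energy shifts by -2.2 kcal/mol. In this class, with 147 steps counted, the median shift is -2.5 kcal/mol and eight of ten fall between -3.3 kcal/mol and -1.1 kcal/mol; this step, one of those counted, lies inside that span. On a further step of the class, the estimate of the reaction energy at B3LYP-D3(BJ)/def2-SVP is the value at B3LYP/def2-SVP less 2.5 kcal/mol, usually to within 1.4 kcal/mol, that span's farthest reach from its median; that margin is on the change of level alone. Worked on this step, -15.4 kcal/mol less 2.5 kcal/mol makes -17.9 kcal/mol, where B3LYP-D3(BJ)/def2-SVP gives -17.6 kcal/mol, 0.3 kcal/mol away, inside the margin.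

How often such an estimate holds was counted on some computed cases of the class; for further cases it may hold less often.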